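`FC(F)(F)[C:2]1=[C:8](Br)[C@@H:7]2CC[C@H:1]1[C:3]2=[O:4]`

A: C2 carries the trifluoromethyl group and C8 carries the bromine, and the drawn double bond joins these two carbons. C1 sits next to C2, and C7 sits next to C8. Each of C1 and C7 holds one hydrogen and is also bonded to C3, the carbonyl carbon, which bears O4. A chain of two methylene groups links C1 and C7 as well.

B: So C3 is a one-carbon bridge between C1 and C7. What is the step as drawn?

A: The step as drawn: `FC(F)(F)[C:2]1=[C:8](Br)[C@@H:7]2CC[C@H:1]1[C:3]2=[O:4]>>[O+:4]#[C-:3].FC(F)(F)[C:2]1=[CH:1]CC[CH:7]=[C:8]1Br`

B: On the right stand carbon monoxide, holding C3 and O4, and a ring holding the other labelled carbons. Which bonds are involved?

A: C7-C3 and C1-C3 break. C7-C8 rises to a double bond, and so does C2-C1. C8-C2 drops to a single bond. C3-O4 rises to a triple bond. The trifluoromethyl group and the bromine stay on their carbons.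

B: The step drawn here, read from left to right, is a cheletropic loss of carbon monoxide from a cyclic ketone to a diene.

A: And what would one expect from the structures alone?

B: The forecaster reasoned that both bridge bonds would break in one event through a single transition state. It expected a path in one stage with no intermediate. It judged that this transition state would be central, with both bridge bonds already stretched there.

A: And the substituents?

B: The forecaster thought that partial radical and charge character would develop at C1 and C7 as the bridge bonds lengthened. It reasoned that the bromine on C8 would stabilize that character at C7 better than the trifluoromethyl group on C2 would at C1. It expected C7-C3 to run ahead of C1-C3.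

A: And the height of the barrier?

B: The forecaster assumed that the parent bridged ketone would lose carbon monoxide under mild heating. It reasoned that the electron-poor substituents on the alkene would ease the step somewhat. It guessed its barrier from those two thoughts.

A: Then on to the path. What is there to watch?

B: The two bridge bonds to C3, and the energy that goes with them. What follows is electronic energy at B3LYP-D3(BJ)/def2-SVP in the gas phase wherever nothing else is named, with each barrier counted from the minimum at the reactant end of the path. The bond orders are of Wiberg's kind, in the IAO basis.

A: Where along the stretch is the top of the climb?

B: The transition state comes at 50% of the stretch of the path in which the bonds change.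

A: What does the molecule look like at that point?

B: C3 is the atom to look at, with its two bonds to the bridgeheads. At 50% of the stretch of the path in which the bonds change the electronic energy at B3LYP-D3(BJ)/def2-SVP in the gas phase is 34.8 kcal/mol above the minimum at the reactant end of the path, with C7-C3 at 2.13 Å (bond order 0.38), C1-C3 at 2.08 Å (0.40).

A: How high is that top?

B: The calculation gives a barrier of 34.8 kcal/mol in electronic energy above the minimum at the reactant end of the path at B3LYP-D3(BJ)/def2-SVP in the gas phase. Beside it stands a barrier of 37.3 kcal/mol in electronic energy above the minimum at the reactant end of the path at ωB97M-V/def2-TZVP//B3LYP-D3(BJ)/def2-SVP in the gas phase. As for the height, the blind forecast of 27.0 kcal/mol for the barrier in electronic energy above the minimum at the reactant end of the path at B3LYP-D3(BJ)/def2-SVP in the gas phase came out 7.8 kcal/mol too low.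

A: And the place of that saddle point on the stretch?

B: The blind forecast that the transition state would be central holds: judged by how far the bond changes have come, the transition state is central.

A: How many stages are there?

B: The forecast that the path would run in one stage holds: the path runs in one stage.

A: Do the two bridge bonds go one after the other?

B: C7-C3 is half changed at 44% of the stretch of the path in which the bonds change, and C1-C3 is half changed at 46% of that stretch. At the transition state, C7-C3 and C1-C3 are about equally far along. The blind forecast that C7-C3 would change before C1-C3 along the path stays open: the calculation does not settle it.

A: And close to the end of the stretch?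

B: Look once more at the same two bonds, with C3 and O4 as the unit to follow. At 99% of the stretch of the path in which the bonds change the electronic energy at B3LYP-D3(BJ)/def2-SVP in the gas phase is 19.5 kcal/mol above the minimum at the reactant end of the path, with C7-C3 at 2.64 Å (bond order 0.05), C1-C3 at 2.62 Å (0.05). At 99% of that stretch the path is not yet at its end: the energy there lies 12.0 kcal/mol above the minimum at the product end of the path. The step has a reaction energy of 7.5 kcal/mol in electronic energy between the minima at the two ends of the path at B3LYP-D3(BJ)/def2-SVP in the gas phase.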